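Which bonds change when this pyrone meets this alkene, and what barrier belongs to the step?

Start with the groups on and next to the reacting atoms, in the reaction as drawn: `O=c1o[cH:9][cH:6][cH:8][cH:4]1.COC(=O)[C:5](OC(C)=O)=[CH2:2]>>COC(=O)[C@@:5]1(OC(C)=O)[C@H:4]2C(=O)O[C@H:9]([CH:6]=[CH:8]2)[CH2:2]1`.

The step drawn here, read from left to right, is a Diels-Alder reaction of a 2-pyrone with an alkene.

The pyrone `O=c1[cH:4][cH:8][cH:6][cH:9]o1` is a six-membered ring of one oxygen and five carbons, and one of those carbons is the lactone carbonyl carbon. C4 stands directly beside that carbonyl carbon and bears a hydrogen. C9 stands at the other end of the carbon chain, directly beside the ring oxygen, and also bears a hydrogen. Between them lie C8 and C6, each with a hydrogen of its own.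

The alkene `[CH2:2]=[C:5](OC(C)=O)C(=O)OC` has all its substituents on one carbon. C5 carries a methyl ester group and an acetoxy group, the latter joined through its oxygen. C2 is a bare methylene end with two hydrogens.

Two bonds form. C4-C5 joins the pyrone carbon beside the carbonyl to the alkene carbon with the two groups. C9-C2 joins the pyrone carbon beside the ring oxygen to the methylene end. C5-C2 drops to a single bond. In the pyrone, C4-C8 and C6-C9 each drop to a single bond, and C8-C6 rises to a double bond.

The product is `COC(=O)[C@:5]1(OC(C)=O)[CH2:2][C@H:9]2[CH:6]=[CH:8][C@@H:4]1C(=O)O2`. New in it is a six-membered carbon ring, C4, C5, C2, C9, C6 and C8, whose one double bond is C8-C6. The lactone unit now spans C4 and C9 as a bridge, and C5 is a ring carbon that still bears the ester and acetoxy groups.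

Both barriers are electronic energies in the gas phase, counted from the separated molecules, on geometries from B3LYP-D3(BJ)/def2-SVP.

The barrier of this step: 19.0 kcal/mol at M06-2X/def2-TZVP; 18.7 kcal/mol at ωB97M-V/def2-TZVP; the move, -0.3 kcal/mol.

In its class, 31 steps computed alike, the same change comes to 0.0 kcal/mol in the median and to between -0.4 kcal/mol and +0.5 kcal/mol in eight of ten: this step lies inside that span.

The class's median move, 0.0 kcal/mol, is small: what counts on a next step of this class computed alike is the allowance: the barrier at M06-2X/def2-TZVP with the median added came within 0.5 kcal/mol of the barrier at ωB97M-V/def2-TZVP in eight of ten or more of these steps.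

This step's own sum, 19.0 kcal/mol, misses its barrier at ωB97M-V/def2-TZVP by 0.3 kcal/mol: within the allowance.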